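`[CH:5]#[N+:8][CH2-:1].COC(=O)[CH:6]=[C:7](C)C>>COC(=O)[C@@H:6]1[CH2:1][N:8]=[CH:5][C:7]1(C)C`

`[CH:5]#[N+:8][CH2-:1].CC(=O)O[CH:6]=[C:7](C)C>>CC(=O)O[C@@H:6]1[CH2:1][N:8]=[CH:5][C:7]1(C)C`

Taken from left to right as drawn, the one reaction is a 1,3-dipolar cycloaddition of a nitrile ylide to an alkene and so is the other.

The single change between the two structures is the group on C6: a methoxycarbonyl group, bonded to C6 through its carbonyl carbon, in the methoxycarbonyl member, and an acetoxy group, bonded to C6 through its singly bonded oxygen, in the acetoxy member. On the left-hand side of each reaction stand two molecules. One is the nitrile ylide, the same in both members, with a positive formal charge on N8, a negative one on C1, and C5 triply bonded to N8. The other is the alkene with its double bond C7-C6; C7 bears two methyl groups, and C6 bears one hydrogen and the varied group. On the right-hand side of each reaction stands one uncharged molecule with a five-membered ring that holds one nitrogen atom. The right-hand side has two bonds that the left-hand side lacks: C5-C7 and C1-C6. C7-C6 drops to a single bond, and the carbon-nitrogen triple bond of the left-hand side is a double bond on the right. The varied group sits directly on C6, an atom whose bonds change, on both sides of both reactions; on the right-hand side, C6 is a ring atom bonded to C1 and C7.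

Reactants and products keep the structures optimised at B3LYP-D3(BJ)/def2-SVP, at whichever level their energy is computed; for both members the reaction energy is taken between the separate, relaxed molecules of the two sides, right-hand side less left-hand side; neither the kind of energy nor the medium changes: each number is an electronic reaction energy in the gas phase; a difference of 1.0 kcal/mol or less is too close to call; above that, the lower reaction energy is the more negative or less positive one.

At B3LYP/def2-SVP the methoxycarbonyl member shows a reaction energy of -57.5 kcal/mol, the acetoxy member one of -59.6 kcal/mol: the acetoxy member is lower in reaction energy by 2.1 kcal/mol.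

The reaction energies at B3LYP-D3(BJ)/def2-SVP are -65.8 kcal/mol (the methoxycarbonyl member) and -67.9 kcal/mol (the acetoxy member), so that the acetoxy member lies 2.1 kcal/mol lower.

The difference, the acetoxy member's reaction energy less the methoxycarbonyl member's, is itself a reaction energy: that of a formal exchange, the acetoxy member's reaction run forwards and the methoxycarbonyl member's run backwards.

From B3LYP/def2-SVP to B3LYP-D3(BJ)/def2-SVP, -8.3 kcal/mol is the shift of the methoxycarbonyl member's reaction energy and -8.3 kcal/mol that of the acetoxy member's: the difference stays at -2.1 kcal/mol, the same to the tenth.

Within the class (149 counted pairs from 176 reactions), the median shift of a reaction energy is 7.4 kcal/mol in size, the median change of a difference 0.7 kcal/mol; eight in ten differences change by 1.1 kcal/mol or less; 91 pairs can be ranked at B3LYP/def2-SVP, and at B3LYP-D3(BJ)/def2-SVP the ranking is unchanged in 84, reversed in 2 and lost, as too close, in 5; this pair was itself counted.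

If a further pair from the class is to be judged, the difference at B3LYP/def2-SVP is kept as the estimate at B3LYP-D3(BJ)/def2-SVP, with 1.1 kcal/mol either way covering eight cases out of ten; the ranking is kept in 84 of 91 ranked pairs; the 0.7 kcal/mol of a difference compares with 7.4 kcal/mol for a reaction energy on its own: at least double; what is measured is the change of level, not the error of either level.

The rule holds exactly here: the difference is the same to the tenth at both settings; the ranking is the same both times: the acetoxy member lies lower at B3LYP/def2-SVP and at B3LYP-D3(BJ)/def2-SVP.

How often such an estimate holds was counted on some computed cases of the class; for further cases it may hold less often.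

The reaction energies are better taken from ωB97M-V/def2-TZVP, which on the same geometries gives -73.3 kcal/mol for the methoxycarbonyl member and -75.8 kcal/mol for the acetoxy member.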